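Look at what sits on the atoms that react. `[CH:3]#[N+:1][CH2-:4]` is a chain of three atoms, C3, N1 and C4, and its carbons carry hydrogens alone: one on C3, two on C4. C3 and N1 are joined by a triple bond, N1 bears a formal positive charge and C4 a formal negative charge. `C[N:8](C)/[CH:7]=[CH:6]/C=O` has a dimethylamino group on C7, attached through N8, and a formyl group on C6. Each of these two carbons also carries one hydrogen, and the two groups are drawn trans across the C7-C6 double bond. The reaction as drawn is `[CH:3]#[N+:1][CH2-:4].C[N:8](C)/[CH:7]=[CH:6]/C=O>>C[N:8](C)[C@H:7]1[CH:3]=[N:1][CH2:4][C@@H:6]1C=O`. As drawn, from left to right, this step is a 1,3-dipolar cycloaddition of a nitrile ylide to an alkene.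

Two bonds form, and each joins one end of the ylide to one alkene carbon. C3-C7 forms between the ylide carbon with the single hydrogen and the carbon that holds the dimethylamino group. C4-C6 forms between the methylene end of the ylide and the carbon that holds the formyl group. C7-C6 drops to a single bond. No bond is drawn as breaking and no atom leaves: the two molecules become one. The new feature of `C[N:8](C)[C@H:7]1[CH:3]=[N:1][CH2:4][C@@H:6]1C=O` is a five-membered ring of one nitrogen and four carbons. Its one double bond, carbon to nitrogen, stands where the ylide had its triple bond, and no formal charge remains on N1 or C4. The ring carbons C6 and C7 are neighbours and are now stereocentres, one bearing the formyl group and the other the dimethylamino group.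

On geometries from B3LYP-D3(BJ)/def2-SVP throughout: electronic energies in the gas phase, with barriers from the separated molecules. This step's barrier reads 5.6 kcal/mol at B3LYP-D3(BJ)/def2-SVP and 6.7 kcal/mol at B3LYP-D3(BJ)/def2-TZVP, a move by +1.1 kcal/mol. For that change the class's median is +1.8 kcal/mol over 102 steps computed alike; eight of ten lie between +1.4 kcal/mol and +2.2 kcal/mol; this step lies under the lower end of that span. For a next step of this class computed alike: add the class's median to the barrier at B3LYP-D3(BJ)/def2-SVP and allow for 0.4 kcal/mol: so near the sum came to the barrier at B3LYP-D3(BJ)/def2-TZVP in eight of ten or more of these steps. For this step the sum is 7.4 kcal/mol and the barrier at B3LYP-D3(BJ)/def2-TZVP 6.7 kcal/mol: 0.7 kcal/mol apart, outside the allowance.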